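Drawn as `CC[C@H:2]([C:6]#[CH:8])[OH:7]>>CC[CH:2]=[C:6]=[CH:8][OH:7]`, the step has O7-C8 to make and C2-O7 to break. The bonds that change in this step: a carbon-oxygen bond forms, a carbon-oxygen bond breaks, a carbon-carbon single bond becomes a double bond and a carbon-carbon triple bond becomes a double bond; the members of its class, steps that start from one molecule, drawn from two public data sets and recomputed here, share this pattern. In the steps of one class the same bonds change and the same ones share an atom; the members have at most 8 non-hydrogen atoms.

The reactant is a five-carbon alcohol with a terminal alkyne. C2 is a stereocentre as drawn and bears four different substituents: the ethyl group, one hydrogen, the hydroxyl oxygen O7 and the alkyne carbon C6. C6 carries no hydrogen; it is joined to C2 by a single bond and to C8 by the triple bond. C8 is the terminal carbon of the alkyne and bears one hydrogen. O7 bears one hydrogen, and C2 is its only carbon neighbour in the reactant. The hydroxyl group changes its carbon in this step, from C2 to C8, and C6 lies between those two carbons. At the saddle point the reacting atoms O7, C2, C6 and C8 form a ring of four atoms. The product is an allene with a hydroxyl group at one end: C2-C6 and C6-C8 are now its two adjacent double bonds, and O7-C8 is the new carbon-oxygen bond. C8 bears the hydroxyl group and a hydrogen, C2 bears the ethyl group and a hydrogen, and C2 is no longer a stereocentre as drawn.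

Barriers from the minimum at the reactant end of the path, in electronic energy, in the gas phase, on geometries optimised at B3LYP-D3(BJ)/def2-SVP. -5.0 kcal/mol: by so much this step's barrier moves from M06-2X/def2-TZVP, 71.2 kcal/mol, to ωB97M-V/def2-TZVP, 66.2 kcal/mol. That move has a median of -5.3 kcal/mol in its class (34 steps computed alike) and runs from -6.0 kcal/mol to -4.7 kcal/mol in eight of ten: this step lies inside that span. For a next step of this class computed alike, add the class's median to its barrier at M06-2X/def2-TZVP and allow 0.7 kcal/mol either way for the barrier at ωB97M-V/def2-TZVP: eight of ten or more of the counted steps lay inside. If nothing is added, this step's barrier at M06-2X/def2-TZVP is 5.0 kcal/mol off the one at ωB97M-V/def2-TZVP; once the median is added the distance is 0.3 kcal/mol (the sum: 65.9 kcal/mol): within the allowance. The 34 steps counted include this step.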